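Question: for the addition of `CN(C)C(=O)C=[N+]=[N-]` to `COC(=O)C#CC(F)(F)F`, how does the computed barrier differ among three levels of theory when the geometries stay those of one optimisation?

Answer. Start with the groups on the reacting atoms. In the diazo compound `CN(C)C(=O)[CH:2]=[N+:4]=[N-:5]`, C2 carries one hydrogen and the dimethylamide carbonyl group, and it is joined to N4, which bears the formal positive charge. N5, the terminal nitrogen, bears the formal negative charge. In the alkyne `COC(=O)[C:1]#[C:9]C(F)(F)F`, C1 carries the methyl ester group and C9 carries the trifluoromethyl group. The product `COC(=O)[C:1]1=[C:9](C(F)(F)F)[C@H:2](C(=O)N(C)C)[N:4]=[N:5]1` tells which ends meet. C2-C9 forms, which places the amide-bearing carbon next to the trifluoromethyl-bearing carbon. N5-C1 forms, which places the terminal nitrogen next to the ester-bearing carbon. As drawn, C2-N4 drops to a single bond, and the triple bond C9-C1 is a double bond in the product. The formal charges of the diazo group are gone, and C2 has become a stereocentre. At the saddle point the reacting atoms C2, N4, N5, C1 and C9 form a ring of five atoms.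

The saddle point and the minima on both sides were optimised at B3LYP-D3(BJ)/def2-SVP in the gas phase. The two other levels are single points on those structures. Two things are open. What does leaving the level of the geometry do to the barrier? And how high is the barrier at each level?

A convention is needed before any energy: energies are given in electronic energy at B3LYP-D3(BJ)/def2-SVP in the gas phase, unless something else is named, and a barrier is counted from the separated molecules.

The shifts come next, starting with the level that keeps the basis set of the optimisation. According to the calculation, going from B3LYP-D3(BJ)/def2-SVP to ωB97X-D/def2-SVP//B3LYP-D3(BJ)/def2-SVP, in electronic energy in the gas phase, raises the barrier, counted from the separated molecules, by 3.6 kcal/mol. For the level that has its own basis set as well, going from B3LYP-D3(BJ)/def2-SVP to ωB97M-V/def2-TZVP//B3LYP-D3(BJ)/def2-SVP, in electronic energy in the gas phase, raises the barrier, counted from the separated molecules, by 5.5 kcal/mol.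

Now the barriers themselves, in the same order of levels. The level of the geometry gives a 4.8 kcal/mol barrier in electronic energy above the separated molecules at B3LYP-D3(BJ)/def2-SVP in the gas phase. The single points on the same structures then yield an 8.4 kcal/mol barrier in electronic energy above the separated molecules at ωB97X-D/def2-SVP//B3LYP-D3(BJ)/def2-SVP in the gas phase. The remaining level has a 10.3 kcal/mol barrier in electronic energy above the separated molecules at ωB97M-V/def2-TZVP//B3LYP-D3(BJ)/def2-SVP in the gas phase.

The reaction energies are taken in that order too. For the ring closure the optimisation level finds a -53.6 kcal/mol reaction energy in electronic energy between the separate, relaxed molecules of the two sides at B3LYP-D3(BJ)/def2-SVP in the gas phase. Next stands a -59.3 kcal/mol reaction energy in electronic energy between the separate, relaxed molecules of the two sides at ωB97X-D/def2-SVP//B3LYP-D3(BJ)/def2-SVP in the gas phase. The series closes with a -54.9 kcal/mol reaction energy in electronic energy between the separate, relaxed molecules of the two sides at ωB97M-V/def2-TZVP//B3LYP-D3(BJ)/def2-SVP in the gas phase.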